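One bond has to be made in `C/[N:8]=[CH:7]/[N-:2][N+:6]#[C:5]c1ccoc1>>C[n:8]1[cH:7][n:2][n:6][c:5]1-c1ccoc1`: C5-N8. None has to be broken. As drawn, from left to right, this step is a ring closure of an N-imidoyl nitrile imine to a 4H-1,2,4-triazole.

A sceptic reads the drawing atom by atom and takes no name on trust. On the left stands `C/[N:8]=[CH:7]/[N-:2][N+:6]#[C:5]c1ccoc1`. N8 carries the methyl group and is double-bonded to C7. C7 bears one hydrogen and is joined to N2, which has a formal negative charge. N2 is joined to N6, which has a formal positive charge. N6 is triple-bonded to C5, and C5 carries the furan ring. Count the chain: N8, C7, N2, N6, C5. Its two ends are the atoms of the new bond.

On the right stands `C[n:8]1[cH:7][n:2][n:6][c:5]1-c1ccoc1`, which holds a five-membered ring and no formal charge. The methyl group stays on N8 and the furan ring stays on C5. C7 keeps its hydrogen, and N2 and N6 stay joined to each other with no new group on either. C5-N6 is drawn triple on the left, C7-N8 double and N2-C7 single; all three remain as ring bonds on the right. The drawings give no energy and no place on the path for any of this, so the calculation has to be asked.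

Here the level is B3LYP-D3(BJ)/def2-SVP in the gas phase, energies are told in electronic energy and a barrier is measured from the minimum at the reactant end of the path, save where something else is named. By bond order is meant the Wiberg bond order in the IAO basis, by charge the IAO charge.

How far apart do C5 and N8 stand near the start of the stretch? Once 2% of the stretch of the path in which the bonds change lies behind, the electronic energy at B3LYP-D3(BJ)/def2-SVP in the gas phase has come to 5.7 kcal/mol above the minimum at the reactant end of the path; C5-N8 measures 2.61 Å (bond order 0.12). The path runs in one stage.

Where does the transition state lie? In the calculation, the transition state comes at 16% of the stretch of the path in which the bonds change. How high does it stand? The calculation puts it at a 6.3 kcal/mol barrier at B3LYP-D3(BJ)/def2-SVP in the gas phase, in electronic energy, above the minimum at the reactant end of the path. Beside that figure stands a 4.9 kcal/mol barrier at ωB97M-V/def2-TZVP//B3LYP-D3(BJ)/def2-SVP in the gas phase, in electronic energy, above the minimum at the reactant end of the path.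

Is that transition state early or late, going by the one bond that forms? Early or late is judged here by the bond order: the forming bond has come 12% of its way at the transition state (early under 40%, late over 60%), which makes it early; the place on the way, in per cent of the stretch, is a second measure. And at what place on the stretch does C5-N8 pass its midpoint? C5-N8 has made half of its change by 56% of the stretch of the path in which the bonds change.

What does C5-N8 measure near the close of the stretch? Once 99% of the stretch of the path in which the bonds change lies behind, the electronic energy at B3LYP-D3(BJ)/def2-SVP in the gas phase has come to 38.0 kcal/mol below the minimum at the reactant end of the path; C5-N8 measures 1.47 Å (bond order 1.12).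

From the point at 99% of that stretch the energy has 16.2 kcal/mol yet to fall to the minimum at the product end of the path. The calculation gives a reaction energy of -54.2 kcal/mol at B3LYP-D3(BJ)/def2-SVP in the gas phase, in electronic energy, between the minima at the two ends of the path. This step's reaction energy is better taken from ωB97M-V/def2-TZVP, which on the same geometries gives -62.4 kcal/mol.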